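`C[Si:2](C)(C)[N:6]1C[C@H](CC#N)[C:7]1=[O:9]`

A: On the left, a trimethylsilyl group sits on N6: Si2 carries three methyl groups and the ring nitrogen. N6 belongs to a four-membered ring, and its neighbour in that ring, C7, carries O9 as a carbonyl oxygen.

B: And the other two ring atoms?

A: A methylene carbon joins N6 on its other side, and the ring carbon next to C7 bears a cyanomethyl arm.

B: Write the step out.

A: As drawn it is `C[Si:2](C)(C)[N:6]1C[C@H](CC#N)[C:7]1=[O:9]>>C[Si:2](C)(C)[O:9][C:7]1=[N:6]C[C@@H]1CC#N`. The step drawn here, read from left to right, is a 1,3-shift of a silyl group from nitrogen to oxygen.

B: Which bonds does the drawing change?

A: Si2-O9 forms and Si2-N6 breaks. N6-C7 rises to a double bond, and C7-O9 drops to a single bond. On the right, Si2 sits on O9, O9 sits on C7, and the ring is still four-membered, with the cyanomethyl arm in its place.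

B: Then Si2 has N6 as its partner on the left of the arrow and O9 on the right. What is open?

A: Three things: where the transition state lies, how high the barrier is, and how the two silicon bonds share the change.

B: Name the conventions for the numbers.

A: Energies are given in electronic energy at B3LYP-D3(BJ)/def2-SVP in the gas phase, unless something else is named, and a barrier is counted from the minimum at the reactant end of the path. By bond order is meant the Wiberg bond order in the IAO basis, by charge the IAO charge.

B: Start with Si2 and the two atoms it deals with.

A: Look at Si2 with O9 and N6. At 3% of the stretch of the path in which the bonds change the electronic energy at B3LYP-D3(BJ)/def2-SVP in the gas phase is 15.1 kcal/mol above the minimum at the reactant end of the path, with Si2-O9 at 2.71 Å (bond order 0.04), Si2-N6 at 1.86 Å (0.72).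

B: Where does the transition state lie?

A: The transition state lies at 53% of the stretch of the path in which the bonds change. Judged by how far the bond changes have come, the transition state is central.

B: How high is the barrier?

A: For the saddle point the calculation finds a barrier of 39.8 kcal/mol in electronic energy above the minimum at the reactant end of the path at B3LYP-D3(BJ)/def2-SVP in the gas phase. Next to that comes a barrier of 36.0 kcal/mol in electronic energy above the minimum at the reactant end of the path at ωB97M-V/def2-TZVP//B3LYP-D3(BJ)/def2-SVP in the gas phase.

B: Do Si2-O9 and Si2-N6 change together, or one after the other?

A: Along the path Si2-O9 and Si2-N6 change together. Si2-O9 reaches half of its change at 50% of the stretch of the path in which the bonds change, and Si2-N6 reaches half of its change at 51% of that stretch. The path has a single stage.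

B: Where do Si2-O9 and Si2-N6 stand beyond the transition state?

A: At 76% of the stretch of the path in which the bonds change the electronic energy at B3LYP-D3(BJ)/def2-SVP in the gas phase is 33.9 kcal/mol above the minimum at the reactant end of the path, with Si2-O9 at 1.88 Å (bond order 0.54), Si2-N6 at 2.48 Å (0.16). The point at 76% of that stretch is not the path's end: its energy stands 21.2 kcal/mol above the minimum at the product end of the path. The step has a 12.7 kcal/mol reaction energy in electronic energy between the minima at the two ends of the path at B3LYP-D3(BJ)/def2-SVP in the gas phase.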